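The question is which bonds change in the step `C[C@:7]1(c2ccc([N+](=O)[O-])cc2)[CH:8]=[CH:9][CH2:3]1>>C/[C:7](c1ccc([N+](=O)[O-])cc1)=[CH:8]/[CH:9]=[CH2:3]` and how high its barrier stands. As drawn, C7 is a quaternary ring carbon that bears a methyl group and a phenyl ring with a nitro group para to C7, and its two ring neighbours are C8, a vinylic carbon with one hydrogen, and C3, a methylene carbon. As drawn, from left to right, this step is an electrocyclic ring opening of a cyclobutene.

The reactant holds a ring of four carbons, C7, C8, C9 and C3, and C7-C3 is a single bond of that ring. C8 and C9 share the only double bond of that ring, and each carries one hydrogen. C7 is the only ring carbon with substituents other than hydrogen, and with four different groups on it, C7 is a stereocentre, whose configuration the drawing fixes. Reactant and product are isomers: no atom enters or leaves. Every changing bond lies among C7, C8, C9 and C3, and the methyl group, the aromatic ring and the nitro group stay as drawn.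

C7-C3 breaks, and the ring opens. C7-C8 rises to a double bond. C8-C9 drops to a single bond. C9-C3 rises to a double bond.

The product is an open-chain diene with new double bonds at C7-C8 and C9-C3. C7 is no longer a stereocentre and now bears the methyl group and the aryl ring at one end of its double bond, C3 is a terminal methylene, and the drawing places the methyl group trans to C9 across C7-C8.

Barriers from the reactant at its lowest located minimum, in electronic energy, in the gas phase, on geometries optimised at B3LYP-D3(BJ)/def2-SVP. Between M06-2X/def2-TZVP and ωB97M-V/def2-TZVP this step's barrier moves by +0.9 kcal/mol: from 35.9 kcal/mol to 36.8 kcal/mol. The class's own record, 208 steps computed alike: a median move of +0.3 kcal/mol, eight of ten from 0.0 kcal/mol to +0.9 kcal/mol: this step lies at the upper edge of that span. Between M06-2X/def2-TZVP and ωB97M-V/def2-TZVP the class's median move is small, +0.3 kcal/mol: on a next step of this class computed alike it is the allowance that counts: 0.6 kcal/mol around the barrier at M06-2X/def2-TZVP with the median added, as in eight of ten or more of these steps. On this step itself 35.9 kcal/mol with the median added gives 36.2 kcal/mol, 0.6 kcal/mol from the 36.8 kcal/mol at ωB97M-V/def2-TZVP: within that allowance.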